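What barrier does the step `C[C:2](C)([C:6](=[O:4])[O-:5])[C:7](c1ccncc1)=[O:3]>>C[C:2](C)=[C:7](c1ccncc1)[O-:3].[C:6](=[O:4])=[O:5]` have, and what does its transition state look like?

On seeing the structures, the forecaster pictured the electron pair left on C2 passing into the adjacent ketone, with O3 ending as the oxygen of an enolate and C6 leaving as carbon dioxide. The step drawn here, read from left to right, is a loss of carbon dioxide from a beta-keto carboxylate. The drawing gives the following connections. C2 is a quaternary carbon that bears two methyl groups, C6 and C7. C6 carries O4 and O5, and the formal negative charge is drawn on O5. C7 carries O3 and a six-membered pyridine ring, joined at the ring carbon opposite the nitrogen. As drawn, C6-C2 breaks and no new bond forms between heavy atoms of the two products. C2-C7 and O5-C6 each rise to a double bond, and C7-O3 drops to a single bond.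

The forecaster reasoned that the ketone on C7 would be the essential acceptor of the departing charge. The forecaster judged that the pyridine ring would stabilise the enolate charge better than a plain phenyl ring would. A good acceptor and a neutral leaving molecule should make the step moderately easy, and the barrier should stay beneath that of an unactivated carboxylate. The forecaster assumed that the very stable carbon dioxide would leave the step roughly thermoneutral to mildly exergonic, so the transition state should be neither very early nor very late. The forecaster concluded that this would be a central transition state. The forecaster inferred that charge would have to pass substantially into the enolate before the bond was gone, so C6-C2 should stretch well beyond its normal length.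

Unless the sentence names something else, read every energy as electronic energy with zero-point energy at ωB97M-V/def2-TZVP on geometries from B3LYP-D3(BJ)/ma-def2-SVP (with p functions on hydrogen) in a conductor-like polarizable continuum model of water and every barrier as measured from the reactant at its lowest located minimum; the geometries were optimised in that medium too. The saddle point comes with a single imaginary frequency of 233i cm-1. The path runs in one stage.

Now the height of the climb. The calculation arrives at a barrier of 21.1 kcal/mol at ωB97M-V/def2-TZVP//B3LYP-D3(BJ)/ma-def2-SVP (with p functions on hydrogen) in a conductor-like polarizable continuum model of water, in electronic energy with zero-point energy, above the reactant at its lowest located minimum. The blind forecast of 22.0 kcal/mol for the barrier in electronic energy with zero-point energy above the reactant at its lowest located minimum at ωB97M-V/def2-TZVP//B3LYP-D3(BJ)/ma-def2-SVP (with p functions on hydrogen) in a conductor-like polarizable continuum model of water proved 0.9 kcal/mol too high, which counts as a hit. For the whole step, the computed value is a reaction energy of 22.1 kcal/mol at ωB97M-V/def2-TZVP//B3LYP-D3(BJ)/ma-def2-SVP (with p functions on hydrogen) in a conductor-like polarizable continuum model of water, in electronic energy with zero-point energy, between the separate, relaxed molecules of the two sides. At this level and on this measure, the guess of a roughly thermoneutral to mildly exergonic step does not hold: the step is uphill.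

Next comes the geometry of the breaking bond. Along the path the optimised structures have C6-C2 measuring 1.57 Å at the reactant end of the path, then C6-C2 measuring 2.58 Å at the transition state. The forecast of 2.12 Å for C6-C2 proved 0.46 Å too short.

The electronic description needs its own convention: charges are IAO charges and bond orders are Wiberg bond orders in the IAO basis, at B3LYP-D3(BJ)/ma-def2-SVP (with p functions on hydrogen). The carboxylate carbon carries a charge of 0.51 e on C6 at the reactant end of the path, then a charge of 0.65 e on C6 at the transition state. Its partner in the breaking bond carries a charge of -0.06 e on C2 at the reactant end of the path, then a charge of -0.16 e on C2 at the transition state.

What remains is the state of each changing bond at the saddle point. The breaking bond appears as C6-C2 with a bond order of 0.12. C6-C2 has made 88% of its change in bond order. The departing carbon has O5-C6 with a bond order of 1.84 and C6-O4 with a bond order of 1.85. At the ketone end stand C2-C7 with a bond order of 1.47 and C7-O3 with a bond order of 1.35. The blind forecast that the transition state would be central does not hold: this is a late transition state.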